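In `C[Si](C)(C)[c:4]1c(=O)o[cH:1][cH:7][cH:5]1.FC(F)[C:8]#[CH:9]>>C[Si](C)(C)[C@@:4]12C(=O)O[C@@H:1]([CH:7]=[CH:5]1)[CH:9]=[C:8]2C(F)F` two bonds have to be made, C4-C8 and C1-C9, and four others change their order.

The step drawn here, read from left to right, is a Diels-Alder reaction of a 2-pyrone with an alkyne.

What does each molecule bring to the step? The pyrone is a six-membered ring of five carbons and one oxygen, with a carbonyl group on the carbon beside the ring oxygen. The alkyne is a chain of three carbons, with two fluorines and a hydrogen on the carbon at one end and a hydrogen on the alkyne carbon at the other end.

What stands on the reacting atoms of the pyrone? C4 bears the trimethylsilyl group and is bonded to the carbonyl carbon. C1 bears a hydrogen and is bonded to the ring oxygen. Between them lie C5 and C7, each with one hydrogen.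

What stands on the reacting atoms of the alkyne? C8 bears the difluoromethyl group, and C9 bears a hydrogen.

Which atoms meet? C4-C8 joins the ring carbon with the trimethylsilyl group to the alkyne carbon with the difluoromethyl group. C1-C9 joins the ring carbon next to the ring oxygen to the alkyne carbon with the hydrogen.

What happens to the remaining bonds? The drawn structures mark no bond for breaking. Read with its double bonds at C4-C5 and C7-C1, the ring changes in three places: C4-C5 drops to a single bond, C7-C1 drops to a single bond, and C5-C7 rises to a double bond. In the alkyne, the triple bond C8-C9 drops to a double bond.

What does the product look like? C4 and C1 become bridgeheads, linked by three bridges of two atoms each: the carbonyl carbon with the ring oxygen, C5 with C7, and C8 with C9. C4 still bears the trimethylsilyl group, and C1 still bears its hydrogen and the ring oxygen. C8 still bears the difluoromethyl group, and the carbonyl group stays in its bridge.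

Counted from the complex of the two partners, the energies are electronic, at B3LYP-D3(BJ)/def2-SVP in the gas phase; how far a bond has come is measured by the share made of its change in Wiberg bond order from end to end of the path. The barrier comes to 23.9 kcal/mol, the reaction energy to -31.2 kcal/mol. The saddle point in numbers: C4-C8 2.43 Å (bond order 0.26) and C1-C9 2.09 Å (bond order 0.40).

33%: so far, on the mean, the two forming bonds have come at the saddle point; over 157 steps of the class, computed alike, the median is 33%, and the middle eight tenths run from 31% to 35%: this step lies inside that span. Halved at the median of their reaction energies, -31.9 kcal/mol, these steps show a median of 32% at the saddle points of the more downhill half and of 34% in the other half: in this class the bonds have come less far at the saddle points of the more downhill steps; this step is of the less downhill half. Beside two other classes computed alike, from the most downhill on, each with its median reaction energy and the median of how far the bonds have come at its saddle points: 112 steps of the kind an addition of a singlet carbene to an alkyne (a cyclopropene forms): -65.7 kcal/mol, 25%; this step's own class, 157 steps: -31.9 kcal/mol, 33%; 114 steps of the kind a retro-Diels-Alder loss of an alkene from a bicyclooctadiene to an arene: -5.2 kcal/mol, 51%. On a next step of this step's class allow for 2 points to either side of the class's median: eight of ten or more of its steps lie within that; less far the more downhill that next step is.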